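Given the azide `C[N:2]=[N+:9]=[N-:6]` and the alkene `CS(=O)(=O)[C:1](C)=[CH2:3]`, which end of the azide takes the substituted carbon?

We begin by reading the two molecules on the board. The azide is a chain of three nitrogens. N2 carries a methyl group, N9 stands in the middle with the formal plus charge, and N6 is the terminal atom with the formal minus charge. The alkene has two carbons joined by a double bond. C1 carries a methyl group and the methylsulfonyl group, and C3 is a methylene end with two hydrogens. Each end of the nitrogen chain has to bond to one of these carbons, and a five-membered ring closes. Two nitrogen ends and two carbons give us two pairings, and we write both out.

Here is one of them: `C[N:2]=[N+:9]=[N-:6].CS(=O)(=O)[C:1](C)=[CH2:3]>>CS(=O)(=O)[C@:1]1(C)[N:2](C)[N:9]=[N:6][CH2:3]1`. N2-C1 forms and N6-C3 forms. Substituted carbon meets substituted nitrogen, and the ring `CN1N=NC[C@]1(C)S(C)(=O)=O` has the nitrogen with the methyl group bonded directly to the carbon with the methylsulfonyl group.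

And here is the other: `C[N:2]=[N+:9]=[N-:6].CS(=O)(=O)[C:1](C)=[CH2:3]>>CS(=O)(=O)[C@:1]1(C)[N:6]=[N:9][N:2](C)[CH2:3]1`. N2-C3 forms and N6-C1 forms. Now substituted carbon meets terminal nitrogen, and in the ring `C[N:2]1[CH2:3][C@:1](C)(S(C)(=O)=O)[N:6]=[N:9]1` the methylene carbon C3 stands between N2 and C1.

Much is shared between the two drawings. The atoms are the same, N2-N9 drops to a single bond on each path, and C1-C3 drops to a single bond on each path as well. Each drawn ring has its double bond between N9 and N6. At the transition state of either path, the reacting atoms form a ring of five atoms. What differs is the partner each carbon takes.

We want a measure of progress along each path, and for that, the bond orders are of Wiberg's kind, in the IAO basis, at B3LYP-D3(BJ)/def2-SVP. Three questions are now open. How far has each new bond come at each transition state? How high is each barrier? Can the calculation separate the two paths at all?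

We follow the pairing of N2 with C1 to its saddle point. N2-C1 has covered 34% of the way to its product bond order at the transition state of the substituted carbon at substituted nitrogen path, and N6-C3 has covered 43% of the way to its product bond order.

Now the other pairing, with N2 at C3. N2-C3 has covered 37% of the way to its product bond order at the transition state of the substituted carbon at terminal nitrogen path, and N6-C1 has covered 30% of the way to its product bond order.

Next we need energies, and here is what they mean in this discussion: unless something else is named, an energy here is an electronic energy at ωB97M-V/def2-TZVP on geometries from B3LYP-D3(BJ)/def2-SVP in the gas phase and a barrier is counted from the separated molecules. How high do the two saddle points stand? In the calculation, the barrier in electronic energy above the separated molecules at ωB97M-V/def2-TZVP//B3LYP-D3(BJ)/def2-SVP in the gas phase on the substituted carbon at terminal nitrogen path, 16.2 kcal/mol, and that on the substituted carbon at substituted nitrogen path, 15.6 kcal/mol, are about the same.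

We write the gap beside them on the board: the barrier in electronic energy above the separated molecules at ωB97M-V/def2-TZVP//B3LYP-D3(BJ)/def2-SVP in the gas phase of the substituted carbon at substituted nitrogen path and that of the substituted carbon at terminal nitrogen path lie 0.6 kcal/mol apart, which counts as about the same. Can we now answer the question we opened with? The substituted carbon at substituted nitrogen path and the substituted carbon at terminal nitrogen path lie too close to name a winner.

What about the structures of the two saddle points, viewed as a pair? Looking across them, the two paths are about the same in the mean share of their change in bond order that the two forming bonds have made and the synchronicity, all at the transition state. And where does each one stand on its way from the two molecules to the ring? Here, the transition state is early in both paths.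

Now we go to the far side of the path, to the two rings themselves. They hold the same atoms and differ in which nitrogen is bonded to which carbon. How do their energies compare? For the two products, the reaction energy in electronic energy between the separate, relaxed molecules of the two sides at ωB97M-V/def2-TZVP//B3LYP-D3(BJ)/def2-SVP in the gas phase on the substituted carbon at terminal nitrogen path, -33.2 kcal/mol, and that on the substituted carbon at substituted nitrogen path, -32.9 kcal/mol, are about the same.

One comparison remains on the board, and it uses the same two saddle points at the level on which their geometries were optimised: the barrier in electronic energy above the separated molecules at B3LYP-D3(BJ)/def2-SVP in the gas phase on the substituted carbon at substituted nitrogen path, 7.5 kcal/mol, is lower than that on the substituted carbon at terminal nitrogen path, 9.8 kcal/mol.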